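As drawn, `C[N+:2](=[CH2:5])[CH2-:3]` has N2 carrying a methyl group between two carbon ends, C3 and C5, and C5 carries two hydrogens. In `CC(=O)/[CH:5]=[N+:2](\C)[CH2-:3]` the same C5 carries an acetyl group and one hydrogen. The partner in both cases is `CO[C:8](C)=[CH2:9]`, where C8 bears a methoxy group and a methyl group and C9 is a methylene end. Two bonds form, C5-C9 and C3-C8, and they close a five-membered ring that contains N2: `C[N+:2](=[CH2:5])[CH2-:3].CO[C:8](C)=[CH2:9]>>CO[C@@:8]1(C)[CH2:3][N:2](C)[CH2:5][CH2:9]1`. The one change sits on C5, an atom that gains a bond.

From the structures the forecaster expected the acetyl group to pull electron density out of the dipole and into the carbonyl. That should stabilise the starting dipole relative to the transition state. Conjugation would be partly lost as C5 pyramidalised in the ring. The acetyl group might help the dipole accept density from C9 of the enol ether, but the forecaster judged that gain the weaker effect. The forecaster concluded that the hydrogen member should have the lower barrier, and it guessed the size of the gap between the two.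

What follows is electronic energy at ωB97M-V/def2-TZVP on geometries from B3LYP-D3(BJ)/def2-SVP in the gas phase, with each barrier counted from the separated molecules, wherever nothing else is named. On the order of the two barriers, the blind forecast that the hydrogen member would have the lower barrier holds: the barrier in electronic energy above the separated molecules at ωB97M-V/def2-TZVP//B3LYP-D3(BJ)/def2-SVP in the gas phase for the hydrogen member, 6.7 kcal/mol, is lower than that for the acetyl member, 12.3 kcal/mol. The blind forecast of 5.0 kcal/mol for the gap by which the hydrogen member would lie below the other, both barriers taken in electronic energy above the separated molecules at ωB97M-V/def2-TZVP//B3LYP-D3(BJ)/def2-SVP in the gas phase, came out 0.6 kcal/mol too small, which counts as a hit. In the calculation, the barrier in electronic energy above the separated molecules at ωB97M-V/def2-TZVP//B3LYP-D3(BJ)/def2-SVP in the gas phase of the acetyl member lies 5.6 kcal/mol above that of the hydrogen member. A second pair of barriers stands beside these: the barrier in electronic energy above the separated molecules at B3LYP-D3(BJ)/def2-SVP in the gas phase for the hydrogen member, 2.7 kcal/mol, is lower than that for the acetyl member, 8.3 kcal/mol.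

Now the transition states. Each is exo, with the methyl group on the alkene as the reference group, and the reacting atoms form a ring of five atoms. The acetyl member has the s-cis arrangement: the oxygen of its carbonyl group lies on the same side of its bond to C5 as the double bond C5-N2. C5 is the end of the dipole that the change touches. The questions therefore concern C5-C9 and then C3-C8, the two new bonds. Charges are IAO charges and bond orders are Wiberg bond orders in the IAO basis, at B3LYP-D3(BJ)/def2-SVP. C5-C9 and C3-C8 are about equally far along at the transition state of the hydrogen member.

How evenly do the two bonds change across the pair? In the calculation, the synchronicity at the transition state of the hydrogen member, 0.96, is larger than that at the transition state of the acetyl member, 0.84. How far have they come? The mean share of their change in bond order that the two forming bonds have made at the transition state of the acetyl member, 35%, is larger than that at the transition state of the hydrogen member, 26%, and the transition state is early in both members. Where does the step end? The reaction energy in electronic energy between the separate, relaxed molecules of the two sides at ωB97M-V/def2-TZVP//B3LYP-D3(BJ)/def2-SVP in the gas phase for the hydrogen member, -67.7 kcal/mol, is lower than that for the acetyl member, -55.6 kcal/mol.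

The alkene carbons C8 and C9 come next: the two members are about the same in the charge on C9 and the charge on C8, all at the transition state. On the two ends of the dipole, the charge on C5 at the transition state of the hydrogen member, -0.27 e, is more negative than that at the transition state of the acetyl member, -0.16 e, and the charge on C3 at the transition state of the acetyl member, -0.19 e, is more positive than that at the transition state of the hydrogen member, -0.34 e.

Does the charge on C3 go with the barrier in this pair?

In this pair the lower barrier in electronic energy above the separated molecules at ωB97M-V/def2-TZVP//B3LYP-D3(BJ)/def2-SVP in the gas phase goes with the more negative charge on C3 at the transition state.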